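The two reactants are `C/[CH:4]=[N:5]\N` and `C[N:7](O)[CH3:8]`, and the product is `C[C@H:4]([N:5](N)[CH3:8])[N:7](C)O`. In the first molecule C4 carries a methyl group and a hydrogen and is doubly bonded to N5, which in turn bears an amino group. In the second molecule N7 bears a hydroxy group and two methyl groups, one of which is C8. A comparison of the drawn structures gives the list of changes. N7-C4 forms, so the nitrogen of the hydroxylamine becomes attached to the former imine carbon. C8-N5 forms and C8-N7 breaks, which means that the methyl carbon C8 passes from N7 to N5. C4-N5 drops to a single bond. The four reacting atoms C4, N5, C8 and N7 make up a ring of four atoms at the transition state.

Several questions are open. Do these bonds change in one stage or in several? Where on the path does the transition state lie? Does the attachment of N7 to C4 run in step with the transfer of the methyl group? How high is the barrier?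

Two conventions are needed for what comes next: the charges are IAO charges and the bond orders are of Wiberg's kind, in the IAO basis, and what follows is electronic energy at B3LYP-D3(BJ)/def2-SVP in the gas phase wherever nothing else is named, with each barrier counted from the complex of the two partners. On the overall form of the profile, the path runs in one stage.

The walk along the path starts at the reactant end, where the things to look at are the separation of N7 from C4, the distance of the methyl carbon from N5, and the state of the bond that still holds C8 to its own nitrogen. 2% into the stretch of the path in which the bonds change, the electronic energy at B3LYP-D3(BJ)/def2-SVP in the gas phase stands at 17.7 kcal/mol above the complex of the two partners; N7-C4 is 2.22 Å long (bond order 0.15), C8-N5 is 2.81 Å long (0.01), C8-N7 is 1.45 Å long (1.01).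

The next matter is the sequence of the changes. For the methyl carbon and its new partner, along the path C8-N5 lags behind N7-C4. For the bond that the methyl carbon gives up, along the path C8-N7 lags behind N7-C4.

Where is the saddle point? In the calculation, the transition state lies at 71% of the stretch of the path in which the bonds change. The place to inspect next is the region just beyond it, where C8 stands between its two nitrogen atoms and both of its contacts can be read side by side with the bond from N7 to C4. 75% into the stretch of the path in which the bonds change, the electronic energy at B3LYP-D3(BJ)/def2-SVP in the gas phase stands at 76.0 kcal/mol above the complex of the two partners; N7-C4 is 1.49 Å long (bond order 0.91), C8-N5 is 2.20 Å long (0.53), C8-N7 is 2.10 Å long (0.37).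

What remains is the height of the climb. The optimised path has a 76.8 kcal/mol barrier in electronic energy above the complex of the two partners at B3LYP-D3(BJ)/def2-SVP in the gas phase. A single-point evaluation on the same geometries yields an 80.4 kcal/mol barrier in electronic energy above the complex of the two partners at ωB97M-V/def2-TZVP//B3LYP-D3(BJ)/def2-SVP in the gas phase.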